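`[H]/N=[CH:1]\[CH:6]=N/[H].N[OH:3]`

Which bonds have to be made and broken among C1, C6, O3 and H3? Read them off the reaction as drawn: `[H]/N=[CH:1]\[CH:6]=N/[H].N[OH:3]>>N=[CH2:6].[H]/N=[CH:1]\[O:3]N`. What changes in this step is this: a carbon-hydrogen bond forms, a carbon-oxygen bond forms, a carbon-carbon bond breaks and a hydrogen-oxygen bond breaks; the class of this step holds steps that start from two molecules, taken from a public data set and computed anew, that share one pattern of such changes with it. The sorting looks at the changing bonds and at which of them share an atom, at nothing beyond in the molecules; the members hold up to 10 non-hydrogen atoms.

What are you looking at on the left? One molecule is a two-carbon chain held by the bond between C1 and C6. Each of these carbons carries one hydrogen and a double bond to a nitrogen, and each of those nitrogens carries one hydrogen of its own. The other molecule is hydroxylamine, where O3 bears H3 and an amino nitrogen. Which atom takes H3? C6 does: H3-C6 forms, and C6-C1 breaks in the same step. Which atom takes O3? C1 does: O3-C1 forms, and O3-H3 breaks in the same step. Where do you find these four atoms at the saddle point? There the reacting atoms form a ring of four atoms: C1, C6, H3 and O3. And what is new on the right? You now have two separate molecules: C6 bears the former H3 beside its own hydrogen, and C1 bears O3, which links it to the amino nitrogen.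

Both barriers count from the separated molecules, at B3LYP-D3(BJ)/def2-SVP in the gas phase, with geometries and harmonic frequencies of that level; in this class two molecules meet at the saddle point. Zero-point energy is what a molecule's vibrations keep at absolute zero; a barrier takes in its change from starting point to saddle point. With zero-point energy the barrier of this step reads 70.5 kcal/mol, in electronic energy 74.6 kcal/mol: they differ by the correction, -4.1 kcal/mol. 66 steps of the class are counted: their median correction is -3.2 kcal/mol, and four of five run from -4.1 kcal/mol to -1.3 kcal/mol; this step's correction lies at the lower end of that range. To estimate a further step of this class, take 3.2 kcal/mol off its electronic barrier and expect to be within 1.9 kcal/mol, as for at least four in five counted steps. For this step the median correction gives 71.4 kcal/mol, the computed barrier 70.5 kcal/mol: a gap of 0.9 kcal/mol, inside the margin. This step's electronic barrier is better taken from ωB97M-V/def2-TZVP, which on the same geometries gives 84.6 kcal/mol.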